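`CC(=O)[C:1]#[N+:7][O-:6].CC(C)/[CH:8]=[CH:2]/[N+](=O)[O-]`

Five atoms make up the ring in which everything happens here: C1, N7 and O6 from one partner, C2 and C8 from the other. The three-atom partner is `CC(=O)[C:1]#[N+:7][O-:6]`, a chain in which C1 carries an acetyl group and is drawn with a triple bond to N7, and N7 in turn holds O6, the atom with the formal negative charge. The two-atom partner is `CC(C)/[CH:8]=[CH:2]/[N+](=O)[O-]`, an alkene with the nitro group on C2 and the isopropyl group on C8. The product is `CC(=O)[C:1]1=[N:7][O:6][C@@H:2]([N+](=O)[O-])[C@@H:8]1C(C)C`, a five-membered ring with one nitrogen and one oxygen in it.

Reading the drawings side by side gives the list of changes. C1-C8 forms, which joins the acetyl-bearing carbon to the isopropyl-bearing carbon. O6-C2 forms, which puts the ring oxygen on the carbon that holds the nitro group. C1-N7 drops to a double bond, and C8-C2 drops to a single bond. The product keeps the nitro and isopropyl groups on neighbouring ring carbons, each now a stereocentre.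

That leaves several things open which the drawings cannot tell. Do the two new bonds close as a pair, or one and then the other? Where on the way does the top of the hill lie? How high is it?

A word on terms is needed so that the numbers can be read: by bond order is meant the Wiberg bond order in the IAO basis, by charge the IAO charge. For the energies, barriers are counted from the complex of the two partners; unless something else is named they are given in electronic energy, in the gas phase, at B3LYP-D3(BJ)/def2-SVP.

Start close to the top of the climb and look at the two gaps that have to close, the carbon-carbon one and the oxygen-carbon one. In the calculation, 26% into the stretch of the path in which the bonds change, the electronic energy at B3LYP-D3(BJ)/def2-SVP in the gas phase stands at 14.7 kcal/mol above the complex of the two partners; C1-C8 is 2.18 Å long (bond order 0.25), O6-C2 is 2.49 Å long (0.13). Both distances and both bond orders stand side by side there, so the reader can see how each gap stands at that moment.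

How high is the top itself? The computed path has a 14.9 kcal/mol barrier in electronic energy above the complex of the two partners at B3LYP-D3(BJ)/def2-SVP in the gas phase. A single-point energy on the same geometries yields a 16.8 kcal/mol barrier in electronic energy above the complex of the two partners at ωB97M-V/def2-TZVP//B3LYP-D3(BJ)/def2-SVP in the gas phase.

Where does that top lie on the way? Here the transition state comes at 31% of the stretch of the path in which the bonds change.

Now move to the product end and look at the same two contacts again, this time as ring bonds of the new heterocycle, together with the energy of the closed ring. At that end, 99% into the stretch of the path in which the bonds change, the electronic energy at B3LYP-D3(BJ)/def2-SVP in the gas phase stands at 29.5 kcal/mol below the complex of the two partners; C1-C8 is 1.53 Å long (bond order 0.97), O6-C2 is 1.53 Å long (0.89).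

What remains is the question of sequence for the two new bonds, the one that a chemist drawing curly arrows around the five-atom ring cannot settle from the arrows. Followed over the whole stretch, along the path C1-C8 changes before O6-C2.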